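The case is drawn as `CNC(=O)/[CH:2]=[CH:4]/[CH2:7][O:6][C:9](C(F)(F)F)=[NH:3]>>CNC(=O)[C@H:2]([CH:4]=[CH2:7])[NH:3][C:9](C(F)(F)F)=[O:6]`. Read from the left, C2 carries the amide group and is double-bonded to C4. C4 leads on to the methylene end C7, which is bonded to O6. O6 is bonded to C9, which bears the trifluoromethyl group and is double-bonded to N3, and N3 holds one hydrogen.

As drawn, from left to right, this step is a [3,3]-sigmatropic rearrangement of an allylic imidate to an amide (the Overman type).

In the drawing, N3-C2 forms and O6-C7 breaks. C9-O6 rises to a double bond, C7-C4 rises to a double bond, N3-C9 drops to a single bond and C4-C2 drops to a single bond. At the transition state the reacting atoms form a ring of six atoms, in a chair.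

What might the structures alone suggest about the height of this saddle point? The forecaster reasoned that the trifluoromethyl group would make N3 a weaker donor yet make O6 readier to form the carbonyl, leaving a modest net effect on the barrier. It reasoned that the amide group on C2 would stabilise negative character developing at that carbon, which would lower the barrier somewhat against a plain allylic imidate. For the overall change, the forecaster expected a strong driving force because the amide carbonyl should be far more stable than the imidate. It reasoned that the conjugation of the alkene with the amide carbonyl in the reactant would be lost in the product, which would trim that drop.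

Here the level is ωB97M-V/def2-TZVP//B3LYP-D3(BJ)/def2-SVP in the gas phase, energies are told in electronic energy and a barrier is measured from the reactant at its lowest located minimum, save where something else is named.

The calculation arrives at a barrier that comes to 36.1 kcal/mol above the reactant at its lowest located minimum, in electronic energy at ωB97M-V/def2-TZVP//B3LYP-D3(BJ)/def2-SVP in the gas phase. The blind forecast of 26.0 kcal/mol for the barrier in electronic energy above the reactant at its lowest located minimum at ωB97M-V/def2-TZVP//B3LYP-D3(BJ)/def2-SVP in the gas phase turned out 10.1 kcal/mol too low.

This is one saddle point, and its barrier can be quoted in several kinds of energy. Zero-point energy is the next term, and with it the step has a barrier that comes to 35.0 kcal/mol above the reactant at its lowest located minimum, in electronic energy with zero-point energy at ωB97M-V/def2-TZVP//B3LYP-D3(BJ)/def2-SVP in the gas phase.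

The enthalpy of activation is the enthalpy of the transition state minus that of the reactant.

In those terms the step shows a barrier that comes to 34.5 kcal/mol above the reactant at its lowest located minimum, in enthalpy at ωB97M-V/def2-TZVP//B3LYP-D3(BJ)/def2-SVP in the gas phase. Going from electronic energy to enthalpy at B3LYP-D3(BJ)/def2-SVP in the gas phase lowers the barrier, counted from the reactant at its lowest located minimum, by 1.6 kcal/mol.

The harmonic treatment brings a barrier that comes to 36.8 kcal/mol above the reactant at its lowest located minimum, in free energy (harmonic, 1 atm) at ωB97M-V/def2-TZVP//B3LYP-D3(BJ)/def2-SVP in the gas phase. Going from electronic energy to free energy (harmonic, 1 atm) at B3LYP-D3(BJ)/def2-SVP in the gas phase moves the barrier, counted from the reactant at its lowest located minimum, by 0.7 kcal/mol: the two values count as about the same.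

A separate treatment of the low modes gives a barrier that comes to 36.1 kcal/mol above the reactant at its lowest located minimum, in free energy (low modes after Grimme, 1 atm) at ωB97M-V/def2-TZVP//B3LYP-D3(BJ)/def2-SVP in the gas phase. With the other standard state the calculation has a barrier that comes to 36.8 kcal/mol above the reactant at its lowest located minimum, in free energy (harmonic, 1 M) at ωB97M-V/def2-TZVP//B3LYP-D3(BJ)/def2-SVP in the gas phase and a barrier that comes to 36.1 kcal/mol above the reactant at its lowest located minimum, in free energy (low modes after Grimme, 1 M) at ωB97M-V/def2-TZVP//B3LYP-D3(BJ)/def2-SVP in the gas phase.

The step leads on to the product. The path closes with a -19.0 kcal/mol reaction energy between the minima at the two ends of the path, in electronic energy at B3LYP-D3(BJ)/def2-SVP in the gas phase. It also ends on a -15.9 kcal/mol reaction energy between the minima at the two ends of the path, in electronic energy at ωB97M-V/def2-TZVP//B3LYP-D3(BJ)/def2-SVP in the gas phase. The two species stand at a -18.0 kcal/mol reaction energy between the reactant and the product, each at its lowest located minimum, in electronic energy at ωB97M-V/def2-TZVP//B3LYP-D3(BJ)/def2-SVP in the gas phase. The blind forecast of -15.0 kcal/mol for the reaction energy in electronic energy between the reactant and the product, each at its lowest located minimum at ωB97M-V/def2-TZVP//B3LYP-D3(BJ)/def2-SVP in the gas phase turned out 3.0 kcal/mol too high.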